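Here is the step as drawn, and you begin with what sits at its reacting atoms: `N#Cc1cccc([CH2:4][OH:1])c1.C/[CH:6]=[N:5]/C>>N#Cc1cccc([CH:4]=[O:1])c1.C[CH2:6][NH:5]C`. The step drawn here, read from left to right, is an uncatalysed transfer of two hydrogens from an alcohol to an imine. On the left you have two molecules. What is `N#Cc1cccc([CH2:4][OH:1])c1`? It is a benzylic alcohol: C4 carries O1, H4, a second hydrogen and a benzene ring, O1 carries H1, and a cyano group stands meta to C4 on that ring. And `C/[CH:6]=[N:5]/C`? It is an imine: C6 is double-bonded to N5, C6 also carries a methyl group and one hydrogen, and N5 carries a methyl group of its own. On the right you find `N#Cc1cccc([CH:4]=[O:1])c1`, the aldehyde on that ring, and `C[CH2:6][NH:5]C`, a secondary amine. Which bonds change? H4 passes from C4 to C6: H4-C4 breaks and H4-C6 forms. H1 passes from O1 to N5: O1-H1 breaks and H1-N5 forms. C4-O1 rises to a double bond, and C6-N5 drops to a single bond. What do the reacting atoms carry on the product side? C4 bears one hydrogen and the ring, C6 bears two hydrogens and a methyl group, and N5 bears the former H1 and a methyl group. The geometries come from B3LYP-D3(BJ)/def2-SVP and stay the same at both levels; each reaction energy is taken between the separate, relaxed molecules of the two sides; the comparison is of electronic energies in the gas phase. For this step the calculation gives a reaction energy of -7.3 kcal/mol at B3LYP-D3(BJ)/def2-SVP and of -5.8 kcal/mol at B3LYP-D3(BJ)/def2-TZVP: a shift of +1.5 kcal/mol. Within the class, over 168 counted steps, the shift has its median at +2.1 kcal/mol; +1.2 kcal/mol to +3.2 kcal/mol holds eight of ten; among those counted, this step lies inside that span. As to a further step of the class, its reaction energy at B3LYP-D3(BJ)/def2-SVP plus 2.1 kcal/mol stands for the one at B3LYP-D3(BJ)/def2-TZVP; the margin is 1.1 kcal/mol, that span's farthest reach from its median; it is the shift's spread that the margin measures: how near either level comes to the true value is another matter. Applied to this step, the rule turns -7.3 kcal/mol into -5.2 kcal/mol (plus 2.1 kcal/mol); at B3LYP-D3(BJ)/def2-TZVP the calculation gives -5.8 kcal/mol, 0.6 kcal/mol away, inside the margin.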